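Notes to self on `CN[C:8]12O[N:6]1[CH:7]=[CH:5]2>>CN[c:8]1o[n:6][cH:7][cH:5]1`. Start with what sits where. C8 carries the methylamino group and is bonded to the ring oxygen, to N6 and to C5. N6 is bonded to the same oxygen, to C8 and to C7. C7 and C5 each carry a hydrogen and are joined by a double bond. So the reactant `CN[C:8]12[CH:5]=[CH:7][N:6]1O2` is two small rings sharing the C8-N6 edge: a three-membered ring made of C8, the oxygen and N6, and a four-membered ring made of C8, N6, C7 and C5.

In the product `CN[c:8]1[cH:5][cH:7][n:6]o1` the shared edge is gone. C8-N6 breaks, and what remains is one five-membered ring running from C8 through the oxygen, N6, C7 and C5 back to C8, with the methylamino group still on C8. At the saddle point the reacting atoms C8, N6, C7 and C5 form the four-membered ring; the ring of three atoms shares the breaking C8-N6 bond and runs through the spectator oxygen. The geometries, saddle point and the minima on both sides, were optimised at B3LYP-D3(BJ)/def2-SVP; every other level here is a single point on those geometries.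

Questions for myself. How high is the climb for opening this one bond? How much does that number move when the level is changed while the geometries stay as they are?

Convention before any number: barriers are counted from the minimum at the reactant end of the path; unless something else is named they are given in electronic energy, in the gas phase, at B3LYP-D3(BJ)/def2-SVP.

Shifts come ahead of the barriers themselves. Taking away only the dispersion term from the level's name: set against B3LYP-D3(BJ)/def2-SVP, B3LYP/def2-SVP//B3LYP-D3(BJ)/def2-SVP moves the barrier, counted from the minimum at the reactant end of the path, by 0.0 kcal/mol, which counts as about the same, both in electronic energy in the gas phase. Going on to the remaining level: set against B3LYP-D3(BJ)/def2-SVP, ωB97M-V/def2-TZVP//B3LYP-D3(BJ)/def2-SVP raises the barrier, counted from the minimum at the reactant end of the path, by 1.7 kcal/mol, both in electronic energy in the gas phase.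

Now the barriers in that same order of levels: on the geometries optimised at B3LYP-D3(BJ)/def2-SVP, the saddle point's and those of the minima on both sides, the barrier in electronic energy above the minimum at the reactant end of the path in the gas phase comes to 6.9 kcal/mol at B3LYP-D3(BJ)/def2-SVP, 6.9 kcal/mol at B3LYP/def2-SVP and 8.6 kcal/mol at ωB97M-V/def2-TZVP.

Reaction energies get their own paragraph, same order again. How does the product end of the path compare? At the geometry's own level the step has a reaction energy in electronic energy between the minima at the two ends of the path at B3LYP-D3(BJ)/def2-SVP in the gas phase that comes to -75.8 kcal/mol. The next single point yields a reaction energy in electronic energy between the minima at the two ends of the path at B3LYP/def2-SVP//B3LYP-D3(BJ)/def2-SVP in the gas phase that comes to -75.6 kcal/mol. For the remaining level the calculation finds a reaction energy in electronic energy between the minima at the two ends of the path at ωB97M-V/def2-TZVP//B3LYP-D3(BJ)/def2-SVP in the gas phase that comes to -70.2 kcal/mol.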